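A: The bonds to make and break stand in this drawing: `C[C:2]1=[CH:4][CH2:9][C:1](c2cccc(C#N)c2)=[CH:8][CH2:11]1>>C[c:2]1[cH:4][cH:9][c:1](-c2cccc(C#N)c2)[cH:8][cH:11]1.[H][H]`. H9-H11 forms, while H9-C9 and C11-H11 break. H9 is bonded to C9 and H11 to C11, and those two carbons stand opposite each other in the six-membered ring as drawn. C2 carries the methyl group, and C1 carries the ring with the cyano group.

As drawn, from left to right, this step is a loss of dihydrogen from a cyclohexa-1,4-diene to an arene.

B: Where do the structures come from?

A: The saddle point and the minima on both sides were optimised at B3LYP-D3(BJ)/def2-SVP. Every other level here is a single point on those geometries.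

B: Then what is open? How high is the barrier at that level, what does each of the others give for it, and how far apart do the numbers stand? And what becomes of the reaction energy?

A: Take the barriers in turn. For the energies, what follows is electronic energy at B3LYP-D3(BJ)/def2-SVP in the gas phase wherever nothing else is named, with each barrier counted from the minimum at the reactant end of the path. On the optimised structures the calculation gives a 46.5 kcal/mol barrier in electronic energy above the minimum at the reactant end of the path at B3LYP-D3(BJ)/def2-SVP in the gas phase.

B: And with another basis set on those geometries?

A: That single point yields a 46.8 kcal/mol barrier in electronic energy above the minimum at the reactant end of the path at B3LYP-D3(BJ)/def2-TZVP//B3LYP-D3(BJ)/def2-SVP in the gas phase. Then comes a 51.4 kcal/mol barrier in electronic energy above the minimum at the reactant end of the path at B3LYP/6-31G(d)//B3LYP-D3(BJ)/def2-SVP in the gas phase.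

B: Now the other functionals, one after another.

A: The first of them shows a 46.6 kcal/mol barrier in electronic energy above the minimum at the reactant end of the path at PBE0-D3(BJ)/def2-SVP//B3LYP-D3(BJ)/def2-SVP in the gas phase. The second has a 50.9 kcal/mol barrier in electronic energy above the minimum at the reactant end of the path at M06-2X/6-311+G(d,p)//B3LYP-D3(BJ)/def2-SVP in the gas phase. The third carries a 51.5 kcal/mol barrier in electronic energy above the minimum at the reactant end of the path at ωB97X-D/def2-SVP//B3LYP-D3(BJ)/def2-SVP in the gas phase.

B: What about the two ends of the path, in the same order?

A: The step starts with a reaction energy of -1.5 kcal/mol in electronic energy between the minima at the two ends of the path at B3LYP-D3(BJ)/def2-SVP in the gas phase. Next stands a reaction energy of -3.4 kcal/mol in electronic energy between the minima at the two ends of the path at B3LYP-D3(BJ)/def2-TZVP//B3LYP-D3(BJ)/def2-SVP in the gas phase. Then comes a reaction energy of -1.9 kcal/mol in electronic energy between the minima at the two ends of the path at B3LYP/6-31G(d)//B3LYP-D3(BJ)/def2-SVP in the gas phase. The other functionals give a reaction energy of 3.0 kcal/mol in electronic energy between the minima at the two ends of the path at PBE0-D3(BJ)/def2-SVP//B3LYP-D3(BJ)/def2-SVP in the gas phase, then a reaction energy of 0.0 kcal/mol in electronic energy between the minima at the two ends of the path at M06-2X/6-311+G(d,p)//B3LYP-D3(BJ)/def2-SVP in the gas phase. The last single point has a reaction energy of 2.9 kcal/mol in electronic energy between the minima at the two ends of the path at ωB97X-D/def2-SVP//B3LYP-D3(BJ)/def2-SVP in the gas phase.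

B: Back to the barrier. How far does each level stand from the level of the geometry, and in which direction?

A: Taking the basis set first, set against B3LYP-D3(BJ)/def2-SVP, B3LYP-D3(BJ)/def2-TZVP//B3LYP-D3(BJ)/def2-SVP moves the barrier, counted from the minimum at the reactant end of the path, by 0.3 kcal/mol, which counts as about the same, both in electronic energy in the gas phase. Then, set against B3LYP-D3(BJ)/def2-SVP, B3LYP/6-31G(d)//B3LYP-D3(BJ)/def2-SVP raises the barrier, counted from the minimum at the reactant end of the path, by 4.9 kcal/mol, both in electronic energy in the gas phase.

B: And the other functionals?

A: Beginning with the first of them, set against B3LYP-D3(BJ)/def2-SVP, PBE0-D3(BJ)/def2-SVP//B3LYP-D3(BJ)/def2-SVP moves the barrier, counted from the minimum at the reactant end of the path, by 0.1 kcal/mol, which counts as about the same, both in electronic energy in the gas phase. Next, set against B3LYP-D3(BJ)/def2-SVP, M06-2X/6-311+G(d,p)//B3LYP-D3(BJ)/def2-SVP raises the barrier, counted from the minimum at the reactant end of the path, by 4.4 kcal/mol, both in electronic energy in the gas phase. Finally, set against B3LYP-D3(BJ)/def2-SVP, ωB97X-D/def2-SVP//B3LYP-D3(BJ)/def2-SVP raises the barrier, counted from the minimum at the reactant end of the path, by 5.0 kcal/mol, both in electronic energy in the gas phase.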